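`NO[C:7]1([NH2:6])C[CH2:8]1.[NH:1]=[CH2:4]`

Look at the board: at the saddle point the reacting atoms form a ring of six, N1, C4, C8, C7, N6 and H6, and every bond that changes lies in it. We start from two molecules. One is `NO[C:7]1([NH2:6])C[CH2:8]1`, a three-membered carbon ring whose C7 carries an amino group and an aminooxy group; the other is the imine `[CH2:4]=[NH:1]`. C8-C7 breaks and the three-membered ring opens. C4-C8 forms, a new bond to the imine carbon. H6 passes from nitrogen to nitrogen: N6-H6 breaks and N1-H6 forms. C7-N6 rises to a double bond, and C4-N1 drops to a single bond. What we reach is `[H]/[N:6]=[C:7](\C[CH2:8][CH2:4][NH2:1])ON`: the aminooxy group still stands on C7, and N1 now ends an open chain of carbons.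

The saddle point and the minima on both sides come from an optimisation at B3LYP-D3(BJ)/def2-SVP in the gas phase; every other level is a single point on those structures. How high is this step at the level of the geometry? What do the other levels give? And by how much, and which way, does each of them differ from the geometry's own level?

Energies are given in electronic energy at B3LYP-D3(BJ)/def2-SVP in the gas phase, unless something else is named, and a barrier is counted from the separated molecules. For this step the calculation finds a 30.8 kcal/mol barrier in electronic energy above the separated molecules at B3LYP-D3(BJ)/def2-SVP in the gas phase.

Now we write the other levels beneath it on the board. The next line carries a 37.3 kcal/mol barrier in electronic energy above the separated molecules at B3LYP/def2-SVP//B3LYP-D3(BJ)/def2-SVP in the gas phase. Beneath that we write a 42.2 kcal/mol barrier in electronic energy above the separated molecules at M06-2X/def2-TZVP//B3LYP-D3(BJ)/def2-SVP in the gas phase. The line under it carries a 42.2 kcal/mol barrier in electronic energy above the separated molecules at ωB97M-V/def2-TZVP//B3LYP-D3(BJ)/def2-SVP in the gas phase.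

Now the shifts, beginning with the dispersion term in the geometry's own level. At B3LYP-D3(BJ)/def2-SVP, in electronic energy, the D3(BJ) dispersion term lowers the barrier, counted from the separated molecules, by 6.6 kcal/mol. We take the remaining levels in the order on the board. Set against B3LYP-D3(BJ)/def2-SVP, M06-2X/def2-TZVP//B3LYP-D3(BJ)/def2-SVP raises the barrier, counted from the separated molecules, by 11.5 kcal/mol, both in electronic energy in the gas phase. For the line beneath it, set against B3LYP-D3(BJ)/def2-SVP, ωB97M-V/def2-TZVP//B3LYP-D3(BJ)/def2-SVP raises the barrier, counted from the separated molecules, by 11.5 kcal/mol, both in electronic energy in the gas phase.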